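`c1coc([CH2:7][OH:1])n1.COC[CH:6]=[O:3]>>c1coc([CH:7]=[O:1])n1.COC[CH2:6][OH:3]`

`c1coc([CH2:7][OH:1])n1.C1CC1[CH:6]=[O:3]>>c1coc([CH:7]=[O:1])n1.C1CC1[CH2:6][OH:3]`

As drawn, from left to right, either reaction is an uncatalysed transfer of two hydrogens from an alcohol to a carbonyl group.

The single change between the two structures is the group on C6: methoxymethyl in the methoxymethyl member, cyclopropyl in the cyclopropyl member. The alcohol is the same in both, an oxazole with a hydroxymethyl group on the ring carbon between nitrogen and oxygen. The ring is five-membered, and none of its bonds is touched. Labels to keep straight: C7 is the hydroxymethyl carbon, O1 its oxygen, H7 sits on C7 and H1 on O1. The partner in each member is an aldehyde, with C6 as the carbonyl carbon and O3 as the carbonyl oxygen. For both members, H7-C6 and H1-O3 form, while H7-C7 and O1-H1 break. C7-O1 rises to a double bond and C6-O3 drops to a single bond. C6 gains a bond to hydrogen, and the changed group is attached directly to that atom. In the methoxymethyl member, a methylene carbon links C6 to the ether oxygen; in the cyclopropyl member, C6 is bonded to a carbon of the cyclopropyl ring. Products: the oxazole aldehyde in both, plus methoxyethanol in the methoxymethyl member and cyclopropylmethanol in the cyclopropyl member.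

Two barriers that lie 1.0 kcal/mol or less apart count as too close to call; the barriers are told in electronic energy, in the gas phase; both levels are asked on one set of geometries, optimised at B3LYP-D3(BJ)/def2-SVP; either member's barrier starts from the separated molecules.

At M06-2X/def2-TZVP one finds a barrier of 27.0 kcal/mol for the methoxymethyl member and of 31.6 kcal/mol for the cyclopropyl member, a gap of 4.6 kcal/mol with the methoxymethyl member as the lower.

The methoxymethyl member comes to a barrier of 28.2 kcal/mol at ωB97M-V/def2-TZVP, the cyclopropyl member to one of 32.5 kcal/mol; between the two lies a gap of 4.3 kcal/mol, the methoxymethyl member being the lower.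

The barriers move by +1.2 kcal/mol for the methoxymethyl member and by +0.9 kcal/mol for the cyclopropyl member between M06-2X/def2-TZVP and ωB97M-V/def2-TZVP; the cyclopropyl member's barrier less the methoxymethyl member's makes a gap of +4.6 kcal/mol before the change and of +4.3 kcal/mol after, a move of 0.3 kcal/mol.

Across 250 counted pairs of 226 reactions in this class, by size, the median move is 1.3 kcal/mol for a barrier and 0.2 kcal/mol for a gap, and eight gaps of ten move by 0.3 kcal/mol or less; counted over the 124 pairs whose gap is called at M06-2X/def2-TZVP: the same order at ωB97M-V/def2-TZVP in 112, the other order in none, too close to call in 12; the count holds this pair too.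

For a further pair of this class, carry the gap over from M06-2X/def2-TZVP to ωB97M-V/def2-TZVP unchanged and allow 0.3 kcal/mol, which covers eight cases of ten; a barrier by itself moves by 1.3 kcal/mol in the median, at least twice as far as a gap (0.2 kcal/mol); how true either level is lies outside these numbers.

With 0.3 kcal/mol, the move of this pair's gap lies within the 0.3 kcal/mol that eight of ten keep; the pair's order holds: the methoxymethyl member has the lower barrier at M06-2X/def2-TZVP and at ωB97M-V/def2-TZVP.

How often such an estimate holds was counted on some computed cases of the class; for further cases it may hold less often.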